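Groups at the reacting atoms come first. The reactant `O=[S:9]1(=O)[CH2:5][CH:2]=[C:8](c2cccc(F)c2)[CH2:1]1` has a sulfur, S9, that carries two oxo oxygens and is bonded to two methylene carbons, C5 and C1. The whole step as drawn: `O=[S:9]1(=O)[CH2:5][CH:2]=[C:8](c2cccc(F)c2)[CH2:1]1>>O=[S:9]=O.Fc1cccc([C:8]([CH:2]=[CH2:5])=[CH2:1])c1`. The step drawn here, read from left to right, is a cheletropic loss of sulfur dioxide from a 3-sulfolene to a diene.

The reactant is a five-membered ring: S9, C5, C2, C8, C1, and back to S9. Four of the ring atoms are carbon and the fifth is the sulfur. The one carbon-carbon double bond of that ring is C2-C8. C2 carries one hydrogen. C8 carries no hydrogen; its substituent is an aryl group, a phenyl ring with a fluorine meta to the carbon attached to C8. The ring is therefore unsymmetrical as drawn: C5 is attached to the hydrogen-bearing C2, and C1 is attached to the aryl-bearing C8, although each of C5 and C1 is a methylene bonded to S9.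

Now the bonds. C5-S9 breaks. C1-S9 breaks. C5-C2 rises to a double bond. C8-C1 rises to a double bond. C2-C8 drops to a single bond. The drawing marks no new sigma bond between separate atoms, and the two oxo oxygens stay on S9. The aryl group stays on C8, with its fluorine in the same ring position.

One molecule gives two. S9 and its oxygens make up `O=S=O`, and the carbons make up the open chain `[CH2:5]=[CH:2][C:8](=[CH2:1])c1cccc(F)c1`, in which the new double bonds C5-C2 and C8-C1 are linked through C2-C8, with C5 and C1 as methylene ends.

Counted from the reactant at its lowest located minimum; in this class one molecule passes through the saddle point; all at B3LYP-D3(BJ)/def2-SVP, geometries and harmonic frequencies too, as an ideal gas at 298.15 K and 1 atm. The Gibbs free energy of activation is the electronic barrier plus the changes in zero-point energy and thermal enthalpy, plus the entropy term, which is minus the temperature times the change in entropy. The barrier goes from 19.9 kcal/mol in electronic energy to 17.8 kcal/mol in free energy: by -2.1 kcal/mol. The entropy term alone comes to -0.5 kcal/mol: a single molecule keeps its translation and nearly all its rotation on the way to the saddle point. In the 488 reactions counted for this class the median correction is -2.6 kcal/mol, four in five from -3.3 kcal/mol to -1.8 kcal/mol; here it lies inside that range. What to try on a further reaction of the class: take off 2.6 kcal/mol, allow a margin of 0.8 kcal/mol; at least four cases in five stayed inside that. Here: 17.3 kcal/mol with the median correction, 17.8 kcal/mol by the calculation: 0.5 kcal/mol apart, inside the margin.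

How often such an estimate holds was counted on some computed cases of the class; for further cases it may hold less often.

This step's electronic barrier is better taken from ωB97M-V/def2-TZVP, which on the same geometries gives 33.9 kcal/mol.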